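Next to the metal sit the groups that frame this case, and the step runs from the alkyl complex on the left to the alkene hydride complex on the right: `[Ni:2](<-[P:6](C(C)C)(C(C)C)C(C)C)([CH2:4][CH2:5]c1c(cc(NC(=O)c2cc[nH]n2)cc1)-c1oc2c(nccc2)n1)[Cl:1]>>[NiH:2]<-1(<-[CH2:4]=[CH:5]1c1c(-c2nc3ncccc3o2)cc(NC(=O)c2n[nH]cc2)cc1)(<-[P:6](C(C)C)(C(C)C)C(C)C)[Cl:1]`. In the starting complex Ni2 carries triisopropylphosphine and chloride. The structures and energies are those of a neural network potential, OrbMol v2. The remaining group on the metal is an alkyl chain, with C4 bonded to Ni2 and C5 bonded to C4. C5 carries a benzene ring. That ring bears an oxazole fused to a pyridine, joined through the oxazole carbon that lies between its oxygen and its nitrogen. The same benzene ring also bears an amide, whose nitrogen sits on the ring and whose carbonyl carbon sits on a pyrazole. These outer groups stay as drawn at both ends of the step, and the reading therefore turns to the atoms around the metal. What happens here is the loss of a beta hydrogen from a nickel alkyl to the metal. By the drawing, Ni2-H5 forms while C5-H5 breaks; C5 joins Ni2 as part of the bound alkene. Arrows in the drawing mark atoms through which ligands lend electrons to the metal, and arrows from neighbouring carbons stand together for one side-on hold.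

The drawing leaves several matters open. Does the departing hydrogen already touch the metal at the start? At the start H5 and C5 are held by Ni2 in an agostic contact, which the drawing omits. Which atoms stand across the metal from one another, and does that arrangement hold along the path? On Ni2, C4 lies opposite P6 at the start and the former H5 opposite Cl1 at the end; forms with the ligands rearranged were not examined. Which spin state applies to the complex? The complex was taken as a singlet throughout. And what can be said of the breaking bond at the top of the path? No length is given for C5-H5 at the transition state, where the method is less certain.

The shape can now be followed through the three points, beginning with the migrating hydrogen. Ni2-H5 is 1.60 Å in the reactant form, 1.43 Å at the saddle point and 1.43 Å in the product form. C5-H5 is 1.23 Å in the reactant form, and Ni2-C5 is 2.11 Å in the reactant form. The carbon chain comes next. Ni2-C4 is 1.88 Å in the reactant form and 2.01 Å in the transition state. C4-C5 measures 1.39 Å in the transition structure, against 1.47 Å in the reactant form and 1.36 Å in the product form. The two ligands on the metal complete the picture. In the reactant form Ni2-P6 is 2.27 Å, at the saddle point 2.19 Å, in the product form 2.14 Å. Ni2-Cl1 moves from 2.17 Å in the reactant form to 2.22 Å at the saddle point and to 2.25 Å in the product form.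

The energies remain. OrbMol v2 aims to copy ωB97M-V/def2-TZVPD; a small network trained at that level on similar steps corrected the electronic energies. Electronic energies hold no zero-point energy, while a hydrogen moves in this step. Barriers count from the starting form, as gas-phase electronic energy. The path crosses a saddle point 3.9 kcal/mol above the start. A single starting conformer underlies the barrier. The step ends 2.6 kcal/mol above its start. One barrier of the step, forward or back, is near the error of the method. The reverse barrier stays below one kcal/mol once zero-point energy is added. Only this one step of the cycle was computed.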